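What do the drawn structures show before any energy is asked for? In `CN(C)[c:4]1[c:2]([O:13][CH2:11][CH:8]=[CH2:3])[cH:12][cH:9][cH:6][cH:7]1` the ring carbon C2 bears the ether oxygen O13, and its neighbour C4 bears a dimethylamino group. O13 is tied through the methylene C11 to C8 and the terminal alkene carbon C3. In `CN(C)[C@@:4]1([CH2:3][CH:8]=[CH2:11])[C:2](=[O:13])[CH:12]=[CH:9][CH:6]=[CH:7]1` the new bond C4-C3 forms and O13-C11 breaks. C2-O13 rises to a double bond, C11-C8 rises to a double bond, and C8-C3 drops to a single bond. C4 ends with four single bonds, carrying the allyl group and the amino group alike. The transition state has the chair shape.

How high would one place the climb from the structures alone? The forecaster reasoned that the amino lone pair feeds electron density toward C4 (probably a mistake, since it enriches the ortho and para carbons rather than C4 itself) and should ease the bond-forming side. It expected the fully substituted centre to offset part of that supposed help, so the barrier should lie somewhat below that of the unsubstituted allyl aryl ether. For the reaction energy the forecaster reasoned that the lost stabilisation of the ring would be partly repaid by the new carbonyl and the new carbon-carbon bond. It thought the amino lone pair would lose its conjugation with the ring, and it expected a step close to thermoneutral, very slightly downhill.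

Which number is meant by the barrier has to be fixed before one is quoted: barriers are counted from the reactant at its lowest located minimum; unless something else is named they are given in electronic energy, in the gas phase, at ωB97M-V/def2-TZVP//B3LYP-D3(BJ)/def2-SVP. The saddle point then stands at a 39.8 kcal/mol barrier in electronic energy above the reactant at its lowest located minimum at ωB97M-V/def2-TZVP//B3LYP-D3(BJ)/def2-SVP in the gas phase. On the height of the climb, the blind forecast of 29.0 kcal/mol for the barrier in electronic energy above the reactant at its lowest located minimum at ωB97M-V/def2-TZVP//B3LYP-D3(BJ)/def2-SVP in the gas phase was 10.8 kcal/mol too low. The two sides are separated by a reaction energy in electronic energy between the separate, relaxed molecules of the two sides at ωB97M-V/def2-TZVP//B3LYP-D3(BJ)/def2-SVP in the gas phase that comes to 11.7 kcal/mol. The blind forecast of -1.0 kcal/mol for the reaction energy in electronic energy between the separate, relaxed molecules of the two sides at ωB97M-V/def2-TZVP//B3LYP-D3(BJ)/def2-SVP in the gas phase was 12.7 kcal/mol too low.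

What does the kind of energy do to this figure? With the vibrations' lowest levels counted in, going from electronic energy to electronic energy with zero-point energy at B3LYP-D3(BJ)/def2-SVP in the gas phase lowers the barrier, counted from the reactant at its lowest located minimum, by 2.1 kcal/mol. The enthalpy of activation is the difference in heat content between the saddle point and the reactant, thermal terms included. For it, going from electronic energy to enthalpy at B3LYP-D3(BJ)/def2-SVP in the gas phase lowers the barrier, counted from the reactant at its lowest located minimum, by 2.2 kcal/mol. Next in the sequence comes a 38.8 kcal/mol barrier in free energy (harmonic, 1 atm) above the reactant at its lowest located minimum at ωB97M-V/def2-TZVP//B3LYP-D3(BJ)/def2-SVP in the gas phase. Treating the low modes differently yields a 38.2 kcal/mol barrier in free energy (low modes after Grimme, 1 atm) above the reactant at its lowest located minimum at ωB97M-V/def2-TZVP//B3LYP-D3(BJ)/def2-SVP in the gas phase. What of the standard state? With the harmonic treatment it leaves a 38.8 kcal/mol barrier in free energy (harmonic, 1 M) above the reactant at its lowest located minimum at ωB97M-V/def2-TZVP//B3LYP-D3(BJ)/def2-SVP in the gas phase.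

What do other levels say of the same geometries? Side by side, with the saddle point and the minima on both sides kept as optimised at B3LYP-D3(BJ)/def2-SVP, the barrier in electronic energy above the reactant at its lowest located minimum in the gas phase comes to 32.8 kcal/mol at B3LYP-D3(BJ)/def2-SVP, 31.9 kcal/mol at B3LYP-D3(BJ)/6-31G(d), 41.1 kcal/mol at M06-2X/def2-TZVP and 39.8 kcal/mol at ωB97M-V/def2-TZVP. Against the geometry's own level, in electronic energy in the gas phase, the change from B3LYP-D3(BJ)/def2-SVP to B3LYP-D3(BJ)/6-31G(d)//B3LYP-D3(BJ)/def2-SVP moves the barrier, counted from the reactant at its lowest located minimum, by 0.9 kcal/mol, which counts as about the same. Likewise, in electronic energy in the gas phase, the change from B3LYP-D3(BJ)/def2-SVP to M06-2X/def2-TZVP//B3LYP-D3(BJ)/def2-SVP raises the barrier, counted from the reactant at its lowest located minimum, by 8.3 kcal/mol.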